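`[CH2:2]=[S+:8][O-:9].C[C:4](C)=[CH:7]C=O>>C[C:4]1(C)[CH2:2][S:8][O:9][C@@H:7]1C=O`

`[CH2:2]=[S+:8][O-:9].C[C:4](C)=[CH:7]C(=O)C(F)(F)F>>C[C:4]1(C)[CH2:2][S:8][O:9][C@H:7]1C(=O)C(F)(F)F`

The pair shown is made of two reactions of a single class: each time, from left to right as drawn, a 1,3-dipolar cycloaddition of a sulfine (a thiocarbonyl oxide) to an alkene.

One swap separates the two: where the formyl member has a formyl group on C7, the trifluoroacetyl member has a trifluoroacetyl group there, its carbonyl carbon bound to C7 and carrying a trifluoromethyl group in place of the formyl hydrogen. Left-hand side, both members: the same sulfine, a chain C2, S8, O9 with a double bond between C2 and S8, a formal plus on S8 and a formal minus on O9, and a separate alkene with a double bond between C4 and C7, two methyl groups on C4 and the varied group on C7. Right-hand side, both members: one molecule, a neutral five-membered ring running C2, S8, O9, C7, C4 and back to C2. New on the right are C2-C4 and O9-C7. C2-S8 drops to a single bond, C4-C7 drops to a single bond, and the formal charges on S8 and O9 are gone. The varied group sits directly on C7 on both sides: on the left on an alkene carbon, on the right on a ring carbon bound to O9 and C4, so it stands on an atom whose bonds change.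

The same structures, those optimised at B3LYP-D3(BJ)/def2-SVP, are used at both levels; lower means more negative or less positive, and a lower member is named only where the two differ by more than 1.0 kcal/mol; neither the kind of energy nor the medium changes: each number is an electronic reaction energy in the gas phase; right-hand side less left-hand side, taken between the separate, relaxed molecules of the two sides: that is either member's reaction energy.

The formyl member has a reaction energy of -29.8 kcal/mol at B3LYP/def2-SVP, the trifluoroacetyl member one of -28.1 kcal/mol: a difference of 1.7 kcal/mol, and the formyl member lies lower.

The formyl member's reaction energy at B3LYP-D3(BJ)/def2-SVP amounts to -38.2 kcal/mol, the trifluoroacetyl member's to -36.9 kcal/mol; the two differ by 1.3 kcal/mol, with the formyl member the lower.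

Subtracting the formyl member's reaction energy from the trifluoroacetyl member's gives the energy of a formal exchange: the trifluoroacetyl member's reaction forwards, the formyl member's backwards.

Between B3LYP/def2-SVP and B3LYP-D3(BJ)/def2-SVP the shifts in reaction energy are -8.4 kcal/mol for the formyl member, -8.8 kcal/mol for the trifluoroacetyl member; the difference was +1.7 kcal/mol and becomes +1.3 kcal/mol: a change of 0.4 kcal/mol.

The count for this class covers 495 pairs built from 378 reactions: the median sizes are 9.3 kcal/mol for the shift of a reaction energy and 0.5 kcal/mol for the change of a difference; in eight pairs out of ten the change stays at 1.2 kcal/mol or less; a lower member can be named at B3LYP/def2-SVP in 386 pairs: at B3LYP-D3(BJ)/def2-SVP the same member is lower in 357, the other in none, and the call is too close in 29; the pairs counted for the class include this pair.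

In the case of one more pair from this class, take the difference at B3LYP-D3(BJ)/def2-SVP to be its value at B3LYP/def2-SVP: within 1.2 kcal/mol of that value eight times out of ten; the lower member stays the lower in 357 of 386 pairs that can be ranked; a difference changes by 0.5 kcal/mol in the median, a reaction energy on its own shifts by 9.3 kcal/mol: at least twice as much; whether either level is right in itself, these counts do not say.

In this pair the difference changes by 0.4 kcal/mol, within the rule's 1.2 kcal/mol; the formyl member stays the lower member, at B3LYP/def2-SVP and at B3LYP-D3(BJ)/def2-SVP.

How often such an estimate holds was counted on some computed cases of the class; for further cases it may hold less often.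

A basis as small as def2-SVP describes oxidised sulfur poorly. The reaction energies are better taken from ωB97M-V/def2-TZVP, which on the same geometries gives -31.2 kcal/mol for the formyl member and -28.4 kcal/mol for the trifluoroacetyl member.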